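`[CH:1]#[N+:4][S-:3].C[C:2](C)=[CH:9]c1ncco1`

On the alkene, C2 carries two methyl groups, and C9 carries one hydrogen and an oxazole ring. On the other partner, C1 is a terminal carbon with one hydrogen, tied to the positively charged N4, which in turn holds the negatively charged S3.

The step as drawn is `[CH:1]#[N+:4][S-:3].C[C:2](C)=[CH:9]c1ncco1>>C[C:2]1(C)[S:3][N:4]=[CH:1][C@@H:9]1c1ncco1`.

As drawn, from left to right, this step is a 1,3-dipolar cycloaddition of a nitrile sulfide to an alkene.

C1-C9 forms and S3-C2 forms. C9-C2 drops to a single bond, and C1-N4 ends as a double bond. The product holds a five-membered ring with the oxazole ring and both methyl groups on it.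

What should a chemist make of this from the drawing? The forecaster reasoned that the oxazole ring on C9 would make the alkene a good electron-poor partner. The forecaster expected bending the dipole to be cheap. The two methyl groups on C2 were expected to add some cost at the sulfur. The forecaster reasoned that two pi bonds traded for two sigma bonds would release energy. It expected weaker carbon-sulfur and sulfur-nitrogen bonds to give some of that back, and lost conjugation between alkene and oxazole ring should cost a little too.

Now for the climb itself, and the ground rules for its numbers: energies are given in electronic energy at ωB97M-V/def2-TZVP//B3LYP-D3(BJ)/def2-SVP in the gas phase, unless something else is named, and a barrier is counted from the separated molecules. The calculation puts the step at a barrier of 11.1 kcal/mol in electronic energy above the separated molecules at ωB97M-V/def2-TZVP//B3LYP-D3(BJ)/def2-SVP in the gas phase.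

The blind forecast of 13.0 kcal/mol for the barrier in electronic energy above the separated molecules at ωB97M-V/def2-TZVP//B3LYP-D3(BJ)/def2-SVP in the gas phase lies 1.9 kcal/mol over the calculated value and counts as a hit.

With zero-point energy included, the step has a barrier of 12.3 kcal/mol in electronic energy with zero-point energy above the separated molecules at ωB97M-V/def2-TZVP//B3LYP-D3(BJ)/def2-SVP in the gas phase. Enthalpy brings a barrier of 11.5 kcal/mol in enthalpy above the separated molecules at ωB97M-V/def2-TZVP//B3LYP-D3(BJ)/def2-SVP in the gas phase. Turning to free energy, the step shows a barrier of 23.4 kcal/mol in free energy (harmonic, 1 atm) above the separated molecules at ωB97M-V/def2-TZVP//B3LYP-D3(BJ)/def2-SVP in the gas phase.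

The treatment of low modes after Grimme places each vibration's entropy between that of a harmonic oscillator and that of a free rotor, closer to the rotor the softer the vibration, and leaves zero-point energy and enthalpy harmonic. With that treatment the step has a barrier of 24.0 kcal/mol in free energy (low modes after Grimme, 1 atm) above the separated molecules at ωB97M-V/def2-TZVP//B3LYP-D3(BJ)/def2-SVP in the gas phase. On the other standard state, the harmonic treatment gives a barrier of 21.5 kcal/mol in free energy (harmonic, 1 M) above the separated molecules at ωB97M-V/def2-TZVP//B3LYP-D3(BJ)/def2-SVP in the gas phase. The low-mode treatment on that standard state gives a barrier of 22.1 kcal/mol in free energy (low modes after Grimme, 1 M) above the separated molecules at ωB97M-V/def2-TZVP//B3LYP-D3(BJ)/def2-SVP in the gas phase.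

Next comes the choice of method. With the saddle point and the minima on both sides kept as optimised at B3LYP-D3(BJ)/def2-SVP, the barrier in electronic energy above the separated molecules in the gas phase comes to 7.1 kcal/mol at B3LYP-D3(BJ)/def2-SVP, 15.7 kcal/mol at B3LYP/6-31G(d), 9.5 kcal/mol at B3LYP-D3(BJ)/def2-TZVP, 13.5 kcal/mol at ωB97X-D/def2-TZVP and 11.1 kcal/mol at ωB97M-V/def2-TZVP. Set against the geometry's own level, going from B3LYP-D3(BJ)/def2-SVP to B3LYP/6-31G(d)//B3LYP-D3(BJ)/def2-SVP, in electronic energy in the gas phase, raises the barrier, counted from the separated molecules, by 8.6 kcal/mol. In the same way, going from B3LYP-D3(BJ)/def2-SVP to B3LYP-D3(BJ)/def2-TZVP//B3LYP-D3(BJ)/def2-SVP, in electronic energy in the gas phase, raises the barrier, counted from the separated molecules, by 2.4 kcal/mol. Likewise, going from B3LYP-D3(BJ)/def2-SVP to ωB97X-D/def2-TZVP//B3LYP-D3(BJ)/def2-SVP, in electronic energy in the gas phase, raises the barrier, counted from the separated molecules, by 6.4 kcal/mol.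

Where does the step lead? The path ends with a -38.3 kcal/mol reaction energy in electronic energy between the minima at the two ends of the path at ωB97M-V/def2-TZVP//B3LYP-D3(BJ)/def2-SVP in the gas phase. The same path also has a -27.1 kcal/mol reaction energy in electronic energy between the minima at the two ends of the path at B3LYP-D3(BJ)/def2-SVP in the gas phase. The two sides have a -49.1 kcal/mol reaction energy in electronic energy between the separate, relaxed molecules of the two sides at ωB97M-V/def2-TZVP//B3LYP-D3(BJ)/def2-SVP in the gas phase.

The blind forecast of -42.0 kcal/mol for the reaction energy in electronic energy between the separate, relaxed molecules of the two sides at ωB97M-V/def2-TZVP//B3LYP-D3(BJ)/def2-SVP in the gas phase lies 7.1 kcal/mol over the calculated value.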